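`CC(C)O/[CH:3]=[CH:2]\[CH2:4][O:5][C:9]#[N:8]>>CC(C)O[C@@H:3]([CH:2]=[CH2:4])[N:8]=[C:9]=[O:5]`

`Fc1ccc(/[CH:3]=[CH:2]\[CH2:4][O:5][C:9]#[N:8])cc1>>Fc1ccc([C@@H:3]([N:8]=[C:9]=[O:5])[CH:2]=[CH2:4])cc1`

As drawn, from left to right, either reaction is a [3,3]-sigmatropic rearrangement of an allylic cyanate or thiocyanate to an isocyanate or isothiocyanate.

Only the group on C3 changes: the isopropoxy member has an isopropoxy group there, bound through its oxygen, and the 4-fluorophenyl member has a benzene ring, bound through a ring carbon, with fluorine at the position opposite. Everything else is shared. Each starting molecule has a three-carbon allyl chain: C3 is doubly bonded to C2, C2 is singly bonded to the methylene C4, and C4 carries O5. O5 is bonded to C9, the carbon of a cyano group, and C9 is triply bonded to N8. Note for later: the changed group stands right on a reacting atom, and C3 is the atom that takes up the new bond. The bond changes are the same in both members: N8-C3 forms and O5-C4 breaks, and the reacting atoms C3, C2, C4, O5, C9 and N8 form a ring of six atoms at the transition state. Around that ring, C2-C3 drops to a single bond, C4-C2 rises to a double bond, N8-C9 drops to a double bond and C9-O5 rises to a double bond. The bond from C3 to the changed group stays in place. In each product, C3 holds a hydrogen, the changed group, N8 and C2; N8, C9 and O5 make up the isocyanate; C2 and C4 make up a terminal alkene with C4 as its methylene end.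

No structure is optimised anew for either level: the geometries are those of B3LYP-D3(BJ)/def2-SVP; the barriers are given in electronic energy, in the gas phase; the two barriers have the same kind of zero: the reactant at its lowest located minimum; a gap is called only where it is larger than 1.0 kcal/mol.

At M06-2X/def2-TZVP one finds a barrier of 15.5 kcal/mol for the isopropoxy member and of 21.4 kcal/mol for the 4-fluorophenyl member; between the two lies a gap of 5.9 kcal/mol, the isopropoxy member being the lower.

At ωB97M-V/def2-TZVP the barrier is 13.1 kcal/mol for the isopropoxy member and 19.0 kcal/mol for the 4-fluorophenyl member; between the two lies a gap of 5.9 kcal/mol, the isopropoxy member being the lower.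

The isopropoxy member's barrier moves by -2.4 kcal/mol from M06-2X/def2-TZVP to ωB97M-V/def2-TZVP, the 4-fluorophenyl member's by -2.4 kcal/mol; the gap, the 4-fluorophenyl member's barrier less the isopropoxy member's, stays at +5.9 kcal/mol: unchanged to the tenth.

Taking the counted pairs of the class together, 206 pairs of 148 reactions, the median size of a barrier's move is 2.4 kcal/mol, that of a gap's move 0.2 kcal/mol; 0.3 kcal/mol or less is the move of eight gaps in ten; counted over the 139 pairs whose gap is called at M06-2X/def2-TZVP: the same order at ωB97M-V/def2-TZVP in 134, the other order in none, too close to call in 5; this pair is one of those counted.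

Should a further pair of this class come up, carry the gap over from M06-2X/def2-TZVP to ωB97M-V/def2-TZVP unchanged and allow 0.3 kcal/mol, which covers eight cases of ten; a barrier by itself moves by 2.4 kcal/mol in the median, at least twice as far as a gap (0.2 kcal/mol); the 0.3 kcal/mol comes from the spread of the gaps' moves and says nothing of the error of either level.

For this pair the gap's move is 0.0 kcal/mol: within the 0.3 kcal/mol that covers eight cases of ten; the order of the two holds, with the isopropoxy member the lower at M06-2X/def2-TZVP as at ωB97M-V/def2-TZVP.

How often such an estimate holds was counted on some computed cases of the class; for further cases it may hold less often.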